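Student: When ethene meets this imine with a hydrazine chain on its carbon, which bonds change, and how high is the barrier?

Tutor: Begin with what sits on the reacting atoms in `[H]/N=[CH:6]\[NH:3]NC.C=[CH2:4]>>[H]/N=[CH:6]\[CH:4]=C.CN[NH2:3]`: C6 is the carbon of an imine and has one hydrogen of its own; its neighbour N3 bears one hydrogen and the nitrogen that holds the methyl group; C4 is one end of the double bond of ethene and bears H4 and a second hydrogen.

Sorted by what happens to the bonds, this step stands with steps that start from two molecules, from a public data set, recomputed at one level, in which likewise a carbon-carbon bond forms, a hydrogen-nitrogen bond forms, a carbon-hydrogen bond breaks and a carbon-nitrogen bond breaks.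

The sorting looks at the changing bonds and at which of them share an atom, at nothing beyond in the molecules; the members hold up to 10 non-hydrogen atoms.

So one partner, `[H]/N=[CH:6]\[NH:3]NC`, is an open chain: an imine whose nitrogen carries a single hydrogen, joined through N3 to a methylhydrazine unit. The other, `C=[CH2:4]`, is ethene, with nothing on its two carbons but hydrogens. Two bonds form: C6-C4 forms between the imine carbon and the ethene carbon, and N3-H4 forms between the chain nitrogen and the hydrogen from ethene. Two bonds break: H4-C4 breaks, and N3-C6 breaks. At the saddle point the reacting atoms C6, N3, H4 and C4 form a ring of four atoms. The products are `[H]/N=[CH:6]\[CH:4]=C`, where a new carbon-carbon bond gives C6 a vinyl group in place of the chain, and `CN[NH2:3]`, methylhydrazine, where N3 now bears two hydrogens.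

In this class two molecules meet at the saddle point; level, geometries and harmonic frequencies: B3LYP-D3(BJ)/def2-SVP, gas phase; both barriers count from the separated molecules.

To the electronic barrier is added the change in zero-point energy, the energy that a molecule's vibrations keep even at absolute zero.

In electronic energy the barrier is 79.3 kcal/mol, with zero-point energy 77.7 kcal/mol: this step's correction comes to -1.6 kcal/mol.

-1.6 kcal/mol is the median correction over 130 of the class's steps, and -2.6 kcal/mol to -0.4 kcal/mol holds four in five of them; the step told here lies inside that range.

On a further step of the class take 1.6 kcal/mol off the electronic barrier and keep a margin of 1.2 kcal/mol: that held in at least four of five counted steps.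

On this step the rule predicts 77.7 kcal/mol, the calculation finds 77.7 kcal/mol, 0.0 kcal/mol away, inside the margin.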